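Take what you can read off the drawing first, `C/[N+:1]([CH2-:9])=[CH:6]/[C:5](C)=[O:10].c1cncc([C:4]#[CH:8])c1>>C[N:1]1[CH2:9][C:4](c2cccnc2)=[CH:8][C@H:6]1[C:5](C)=[O:10]`. On C6 sits an acetyl group, C5 with its oxygen O10 and a methyl group; on N1 sits a methyl group; on C4 sits a pyridine ring, joined at its meta position. The step drawn here, read from left to right, is a 1,3-dipolar cycloaddition of an azomethine ylide to an alkyne. What is the first molecule, then? It is an open chain of three atoms, C9, N1 and C6. N1 has a formal plus charge and a double bond to C6, which also bears one hydrogen, and C9 is a methylene carbon with a formal minus charge, singly bonded to N1. And the second molecule? It is a pyridine with an ethynyl group: C4 is the inner alkyne carbon, attached to the ring, and C8 is the outer one, with one hydrogen. Which bonds change? Two bonds form: C6-C8 joins the acetyl-bearing end of the three-atom chain to the hydrogen-bearing alkyne carbon, and C9-C4 joins the methylene end to the carbon that bears the pyridine ring. C4-C8, a triple bond on the left, stands as a double bond on the right, and the double bond between N1 and C6 is a single bond there. What is new in the product? A five-membered ring of N1, C9, C4, C8 and C6, with C4-C8 as its one double bond. The formal charges are gone from N1 and C9, and C6, with its acetyl group and one hydrogen, is now a stereocentre. One level throughout, B3LYP-D3(BJ)/def2-SVP, geometries and harmonic frequencies included; 298.15 K, ideal gases at 1 atm each; in this class two molecules meet at the saddle point; each barrier is taken from the separated molecules. A Gibbs free energy of activation adds to the electronic barrier the changes in zero-point energy, thermal enthalpy and, times minus the temperature, entropy. For this step the calculation gives 2.3 kcal/mol in electronic energy and 14.6 kcal/mol in free energy: its correction is +12.3 kcal/mol. The entropy term alone comes to +11.8 kcal/mol: at the saddle point two molecules move as one unit, and free motion has turned into vibration. 56 of this class's steps give a median correction of +12.9 kcal/mol; their middle four fifths span +12.0 kcal/mol to +14.0 kcal/mol; the step told here lies inside that range. Adding 12.9 kcal/mol to the electronic barrier of each of these steps gave the one in free energy to within 1.1 kcal/mol in at least four cases in five: the margin to keep. Here: 15.2 kcal/mol by the sum, 14.6 kcal/mol by the calculation: 0.6 kcal/mol apart, inside the margin.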